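`C[C:8](C)=[O+:9][O-:5]`

The bonds at stake are C8-O5 and C8-O9, in `C[C:8](C)=[O+:9][O-:5]>>C[C:8]1(C)[O:9][O:5]1`. As drawn, from left to right, this step is a closure of a carbonyl oxide to a dioxirane. In the reactant `C[C:8](C)=[O+:9][O-:5]`, as drawn, C8 carries two methyl groups and is joined to O9 by a double bond. O9 bears a formal positive charge and is joined by a single bond to the terminal O5, which bears a formal negative charge. C8 and O5 are the two ends of a three-atom chain, with O9 between them. In this step C8-O5 forms between those two ends, and C8-O9 drops to a single bond. The product `C[C:8]1(C)[O:9][O:5]1` is a three-membered ring of C8, O9 and O5, in which neither oxygen bears a formal charge and C8 bears two ring oxygens and two methyl groups. The two barriers are taken from the reactant at its lowest located minimum; one level serves throughout, B3LYP-D3(BJ)/def2-SVP in the gas phase, for geometries and harmonic frequencies too; in this class one molecule passes through the saddle point. No vibration is ever at rest; what all of them keep at absolute zero is the zero-point energy, and its change enters the barrier. This step's barrier is 23.7 kcal/mol in electronic energy and 22.7 kcal/mol with zero-point energy: a correction of -1.0 kcal/mol. Four in five corrections among 32 counted steps of this class fall between -1.4 kcal/mol and -0.7 kcal/mol; the median is -0.9 kcal/mol; the step told here lies inside that range. On a further step of the class take 0.9 kcal/mol off the electronic barrier and keep a margin of 0.5 kcal/mol: that held in at least four of five counted steps. The rule's answer for this step is 22.8 kcal/mol, the calculated barrier 22.7 kcal/mol; they part by 0.1 kcal/mol: inside the margin.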